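The forecaster could see the drawn structures, the bonds that change and the setting of the calculation; it could see no length, no bond order and no energy. The reactants are `C=C` and `NOC(N)=O`, and the product is the single molecule `C=CC(N)(O)ON`. With labels on the reacting atoms the step reads `C=[CH2:4].NO[C:6](N)=[O:9]>>C=[CH:4][C:6](N)(ON)[OH:9]`. C4 is a carbon of the alkene and carries H4. C6 is the carbonyl carbon of the second reactant, doubly bonded to O9 and bearing an amino group and an aminooxy group. In the product C6 has four single bonds, one of them to C4, and O9 carries the former H4. Between the two drawings C6-C4 forms, O9-H4 forms and C4-H4 breaks, while C6-O9 drops to a single bond. The four reacting atoms make up a ring of four atoms at the transition state.

From these structures the forecaster reasoned toward the barrier. It reasoned that no roomier arrangement would be available, so that the reacting atoms would have to sit in a small ring. The forecaster argued that the breaking and forming bonds could not overlap well at the same time in such a ring, and that the vinylic bond to hydrogen would be costly to break. The forecaster judged that the alkene would bring no help, since its attacking carbon was thought to be unactivated. The amino group was expected to push electron density into the carbonyl group and to make O9 a readier acceptor of H4. The aminooxy group was expected to keep C6 moderately electrophilic. The forecaster concluded that the barrier should be high, and that the two groups on C6 would keep it from being higher.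

For the geometry the forecaster pictured the new carbon-carbon bond as partly made. It expected H4 to sit roughly between C4 and O9, with the carbonyl carbon partly pyramidalised. With both new bonds thought to be about equally advanced, the forecaster expected a central transition state.

The RGD1 data set gives the saddle point and the energies: electronic energies at B3LYP-D3/TZVP in the gas phase, each side as the set optimised it, each molecule on its own. Ours, on the set's geometries, are the bond orders (Wiberg, IAO basis) and the IAO charges, at B3LYP-D3(BJ)/def2-SVP. The set assigned the saddle point to this reaction with a trained classifier, and it reports no path followed from it at a DFT level.

The optimised saddle point has C6-C4 measuring 2.31 Å at the transition state. On this carbon-carbon distance: the forecast of 2.05 Å for C6-C4 was 0.26 Å too short. The hydrogen is located by two distances, O9-H4 measuring 1.10 Å and C4-H4 measuring 1.65 Å. The forecast of 1.35 Å for O9-H4 was 0.25 Å too long.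

The bond orders describe the same picture in another measure. The four-membered ring shows a C6-C4 bond order of 0.23, an O9-H4 bond order of 0.51 and a C4-H4 bond order of 0.27. The carbonyl bond comes with a C6-O9 bond order of 1.15. Expressed as shares of each bond's change between reactant and product, C6-C4 has made 24% of its change in bond order, and O9-H4 has made 60% of its change in bond order. The two new bonds are thus less evenly advanced than the forecaster expected. For the breaking bond, C4-H4 has made 73% of its change in bond order. Set against the carbon-carbon bond, O9-H4 is further along than C6-C4 at the transition state, and C4-H4 is further along than C6-C4 at the transition state. As one figure for the ring, the three forming and breaking bonds have made 52% of their change in bond order on average at the transition state. As to where the saddle point lies between the two sides, the blind forecast that the transition state would be central holds: the saddle point is central.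

The energies come next. The calculation finds a 13.4 kcal/mol reaction energy. The back reaction has a reverse barrier above the product that comes to 60.4 kcal/mol. In the forward direction the saddle point stands at a barrier above the separate reactants that comes to 73.8 kcal/mol. For this height, the blind forecast of 58.0 kcal/mol for the barrier was 15.8 kcal/mol too low.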